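`c1ccc([C:4](=[CH:5]/[CH:11]=[CH2:2])/[CH:8]=[CH:1]\[CH3:10])cc1`

A phenyl ring sits on C4, the middle carbon of an open chain of seven carbons, and the two ends of that chain differ: C10 is a methyl carbon, C2 a methylene end. The step as drawn, with labels on the reacting atoms: `c1ccc([C:4](=[CH:5]/[CH:11]=[CH2:2])/[CH:8]=[CH:1]\[CH3:10])cc1>>c1ccc([C:4](/[CH:5]=[CH:11]\[CH3:2])=[CH:8]/[CH:1]=[CH2:10])cc1`. The step drawn here, read from left to right, is a [1,7]-sigmatropic hydrogen shift. Reading the reactant from one end, C10 carries three hydrogens, H10 among them, and has a single bond to C1. C1 and C8 share a double bond and carry one hydrogen each. C8 has a single bond to C4, which carries no hydrogen: its third partner is the phenyl ring. C4 and C5 share the second double bond. C5 has a single bond to C11, and C11 and C2 share the third double bond, with one hydrogen each on C5 and C11 and two on C2. The molecule is a triene, and the phenyl ring stands three bonds from either end carbon. One hydrogen changes carbons: the H10-C10 bond breaks and the H10-C2 bond forms. All six bonds of the chain between those two carbons change order. C10-C1 rises to a double bond, C1-C8 drops to a single bond, C8-C4 rises to a double bond, C4-C5 drops to a single bond, C5-C11 rises to a double bond, and C11-C2 drops to a single bond. In the product C2 is the new methyl carbon, bearing the former H10, C10 is the new methylene end, and C4 keeps the phenyl ring. Without its labels the product has the same structure as the reactant, `C=C/C=C(\C=C/C)c1ccccc1`. On geometries from B3LYP-D3(BJ)/def2-SVP throughout: electronic energies in the gas phase, with barriers from the reactant at its lowest located minimum. 20.8 kcal/mol at B3LYP-D3(BJ)/def2-SVP, 22.8 kcal/mol at B3LYP-D3(BJ)/def2-TZVP: this step's barrier moves by +2.0 kcal/mol between the two. In its class, 210 steps computed alike, the same change comes to +2.2 kcal/mol in the median and to between +1.7 kcal/mol and +2.8 kcal/mol in eight of ten: this step lies inside that span. What to allow for on a next step of this class computed alike: 0.6 kcal/mol around the barrier at B3LYP-D3(BJ)/def2-SVP with the class's median added, as in eight of ten or more of these steps. This step's own sum, 23.0 kcal/mol, misses its barrier at B3LYP-D3(BJ)/def2-TZVP by 0.2 kcal/mol: within the allowance; with nothing added the two barriers lie 2.0 kcal/mol apart; this step is itself among the 210 steps counted.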